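`O=[C:2]=[C:3](Cl)Cl.CC(C)(c1ccoc1)[C:8]#[CH:5]>>CC(C)(c1ccoc1)[C:8]1=[CH:5][C:3](Cl)(Cl)[C:2]1=O`

`O=[C:2]=[C:3](Cl)Cl.CC(C)(c1ccco1)[C:8]#[CH:5]>>CC(C)(c1ccco1)[C:8]1=[CH:5][C:3](Cl)(Cl)[C:2]1=O`

The pair shown is made of two reactions of a single class: each time, from left to right as drawn, a [2+2] cycloaddition of a ketene with an alkyne to a cyclobutenone.

In the 3-furyl member and the 2-furyl member alike, the left-hand side holds the same ketene: C2 is its carbonyl carbon, and C3 carries the two chlorines. Its partner is a terminal alkyne. C5 is the alkyne carbon with the hydrogen, and C8 is the internal one, bonded to a quaternary carbon that bears two methyl groups and a furan ring. Each right-hand side is one molecule, a four-membered ring ketone with a double bond in the ring.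

Bond changes, the same for both: C3-C5 forms and C2-C8 forms, and neither bond exists on the left. C3-C2 drops to a single bond. C8-C5 goes from triple to double. The ring is made up of C2, C3, C5 and C8.

The one changed group is the furyl group, and what differs is the point where the furan ring is attached. In the 3-furyl member, one ring carbon separates the attachment carbon from the ring oxygen. In the 2-furyl member, the attachment carbon is bonded directly to the ring oxygen. On both sides of both reactions, the furyl group sits on the quaternary carbon, one atom away from C8, and none of its own atoms is an atom whose bonds change.

The four numbers rest on the structures optimised at B3LYP-D3(BJ)/def2-SVP; the reaction energies compared are electronic ones, for the gas phase; right-hand side less left-hand side, taken between the separate, relaxed molecules of the two sides: that is either member's reaction energy; reaction energies are ranked with their signs, the more negative being the lower, and not ranked at 1.0 kcal/mol or less apart.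

At B3LYP-D3(BJ)/def2-SVP the 3-furyl member shows a reaction energy of -60.5 kcal/mol, the 2-furyl member one of -59.3 kcal/mol: the 3-furyl member is lower in reaction energy by 1.2 kcal/mol.

At B3LYP-D3(BJ)/def2-TZVP the reaction energy of the 3-furyl member is -53.0 kcal/mol and that of the 2-furyl member -52.3 kcal/mol; neither is named as the lower, since 0.7 kcal/mol is too close to call.

The difference, the 2-furyl member's reaction energy less the 3-furyl member's, is itself a reaction energy: that of a formal exchange, the 2-furyl member's reaction run forwards and the 3-furyl member's run backwards.

As the level changes, the 3-furyl member's reaction energy shifts by +7.5 kcal/mol, the 2-furyl member's by +7.0 kcal/mol; the difference reads +1.2 kcal/mol at B3LYP-D3(BJ)/def2-SVP and +0.7 kcal/mol at B3LYP-D3(BJ)/def2-TZVP and so changes by 0.5 kcal/mol.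

For this class the count runs over 83 pairs, which draw on 74 reactions: the median shift of a reaction energy is 7.0 kcal/mol in size, the median change of a difference 1.0 kcal/mol; eight in ten differences change by 1.9 kcal/mol or less; 77 pairs can be ranked at B3LYP-D3(BJ)/def2-SVP, and at B3LYP-D3(BJ)/def2-TZVP the ranking is unchanged in 73, reversed in none and lost, as too close, in 4; this pair is one of the pairs counted for the class.

If a further pair from the class is to be judged, the difference at B3LYP-D3(BJ)/def2-SVP serves as the estimate at B3LYP-D3(BJ)/def2-TZVP, to within 1.9 kcal/mol eight times out of ten; in 73 of the 77 ranked pairs the lower member stays the same; single reaction energies are shifted at least twice as much, 7.0 kcal/mol against 1.0 kcal/mol in the median; the counts compare one setting with the other and give no verdict on either level.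

This pair's own difference changes by 0.5 kcal/mol between the two settings, within the rule's 1.9 kcal/mol; the ranking that can be given at B3LYP-D3(BJ)/def2-SVP, with the 3-furyl member lower, is too close to call at B3LYP-D3(BJ)/def2-TZVP.

How often such an estimate holds was counted on some computed cases of the class; for further cases it may hold less often.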